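`Brc1ccc(/[CH:8]=[CH:6]/[CH2:3][B:7]2OCCO2)cc1>>Brc1ccc([C@H:8]([CH:6]=[CH2:3])[B:7]2OCCO2)cc1`

`CCOC(=O)/[CH:8]=[CH:6]/[CH2:3][B:7]1OCCO1>>CCOC(=O)[C@@H:8]([CH:6]=[CH2:3])[B:7]1OCCO1`

Each of the two reactions drawn here, read from left to right, is a 1,3-borotropic shift of an allylboron compound.

The single change between the two structures is the group on C8. The 4-bromophenyl member has a benzene ring there, with bromine opposite the point of attachment, and the ethoxycarbonyl member has an ethyl ester, joined to C8 through its carbonyl carbon. The rest of the two starting materials is the same. Each has a three-carbon allyl chain of C3, C6 and C8, with a double bond between C6 and C8. C3 is a methylene carbon, and B7 is bonded to it. The boron atom belongs to a ring made from ethylene glycol. That ring has five atoms: boron, two oxygens and two carbons. None of its bonds changes.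

In both reactions the boron changes carbon: B7-C8 forms and B7-C3 breaks. C3-C6 rises to a double bond, and C6-C8 drops to a single bond. The changed group stands directly on C8, the atom that takes up the boron. C6 is its neighbour, and C6 separates it from C3.

Each product carries a vinyl group made of C6 and C3. C8 is now a stereocentre bearing hydrogen, the boron ring, that vinyl group and the changed group. In the product of the 4-bromophenyl member the boron-bearing carbon holds the aryl ring, and in the product of the ethoxycarbonyl member it holds the ester.

Two barriers that lie 1.0 kcal/mol or less apart count as too close to call; the numbers compared are electronic energies at B3LYP-D3(BJ)/def2-SVP; the two barriers have the same kind of zero: the reactant at its lowest located minimum; one set of geometries, from the gas phase, serves both media. In the gas phase the barrier is 42.0 kcal/mol for the 4-bromophenyl member and 40.4 kcal/mol for the ethoxycarbonyl member: the two lie 1.6 kcal/mol apart, and the ethoxycarbonyl member has the lower barrier. In a conductor-like polarizable continuum model of acetonitrile the calculation gives 42.1 kcal/mol for the 4-bromophenyl member and 40.3 kcal/mol for the ethoxycarbonyl member; the gap is 1.8 kcal/mol, and the lower barrier is the ethoxycarbonyl member's. With the change of medium the 4-bromophenyl member's barrier moves by +0.1 kcal/mol and the ethoxycarbonyl member's by -0.1 kcal/mol; the ethoxycarbonyl member's barrier less the 4-bromophenyl member's makes a gap of -1.6 kcal/mol before the change and of -1.8 kcal/mol after, a move of 0.2 kcal/mol. With 130 pairs of 95 reactions of this class counted, a barrier's move has a median size of 2.6 kcal/mol, a gap's move one of 0.3 kcal/mol, and eight of ten gaps move by no more than 0.5 kcal/mol; the order that is called in the gas phase, in 88 pairs, stands in the conductor-like model of acetonitrile in 82, is turned round in none and is too close to call in 6; this pair is one of those counted. With a further pair of the class in view, the gap in the gas phase stands for the gap in the conductor-like model of acetonitrile, give or take 0.5 kcal/mol in eight cases of ten; a barrier by itself moves by 2.6 kcal/mol in the median, at least twice as far as a gap (0.3 kcal/mol); the 0.5 kcal/mol comes from the spread of the gaps' moves and says nothing of the error of the continuum model. Here the gap moves by 0.2 kcal/mol, which is within the allowance of 0.5 kcal/mol; the pair's order holds: the ethoxycarbonyl member has the lower barrier in the gas phase and in the conductor-like model of acetonitrile.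

How often such an estimate holds was counted on some computed cases of the class; for further cases it may hold less often.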